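Let us read the reactant as it is drawn, `C#[C:9][CH:2](C[C:8](O)=[O:6])[NH2:7]`. C2 carries three things that matter to you: the amino group with N7 and its hydrogen H7, the ethynyl group attached through C9, and a methylene group that links C2 to the carboxyl carbon C8. C8 bears a hydroxyl group and the carbonyl oxygen O6. Now look at the product, `[H]/[N:7]=[CH:2]/C[C:8](O)([OH:6])[C:9]#C`. The ethynyl group stands on C8, O6 has become a hydroxyl oxygen carrying the former H7, and C2 is an imine carbon.

Which bonds must change? C8-C9 forms and O6-H7 forms. C2-C9 breaks and N7-H7 breaks. C2-N7 rises to a double bond, and C8-O6 drops to a single bond. The reacting atoms make a ring of six atoms at the transition state.

What would one expect from the structures alone? The forecaster reasoned that cutting a carbon-carbon single bond to the alkyne carbon is costly, so it expected a very high barrier. On timing, the forecaster argued that H7 should move to O6 at the start, because a protonated carbonyl oxygen would make C8 readier to accept C9. The carbon migration was expected to reach its midpoint only afterwards. The forecaster pictured a saddle point about midway in the motion of the heavy atoms, and it guessed a central transition state. The forecaster thought that the light hydrogen and the heavy ethynyl group would move on different timescales, so the path should look two-staged.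

Before you follow the path, two conventions. On energies, barriers are counted from the minimum at the reactant end of the path; unless something else is named they are given in electronic energy, in the gas phase, at B3LYP-D3(BJ)/def2-SVP. On the bonds, by bond order is meant the Wiberg bond order in the IAO basis, by charge the IAO charge.

Start at the reactant end of the stretch and look at all four bonds that form or break: at 1% of the stretch of the path in which the bonds change the electronic energy at B3LYP-D3(BJ)/def2-SVP in the gas phase is 20.3 kcal/mol above the minimum at the reactant end of the path, with C8-C9 at 2.52 Å (bond order 0.02), O6-H7 at 1.94 Å (0.04), C2-C9 at 1.69 Å (0.89), N7-H7 at 1.03 Å (0.87). What do you look at next? Keep your eye on the ethynyl carbon and ask which of its two carbon partners changes its bond, and when. The calculation answers that C2-C9 is half changed at 33% of the stretch of the path in which the bonds change, whereas C8-C9 is half changed at 61% of that stretch. And the hydrogen? For its old bond, N7-H7 is half changed at 74% of that stretch. On the sequence: the blind forecast that N7-H7 would change before C2-C9 along the path does not hold: along the path N7-H7 lags behind C2-C9.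

Where does the saddle point stand? In the calculation the transition state lies at 59% of the stretch of the path in which the bonds change. On its position: the blind forecast that the transition state would be central holds: judged by how far the bond changes have come, the transition state is central.

How high is it? The calculation gives a 67.0 kcal/mol barrier in electronic energy above the minimum at the reactant end of the path at B3LYP-D3(BJ)/def2-SVP in the gas phase. Beside it stands a 69.3 kcal/mol barrier in electronic energy above the minimum at the reactant end of the path at ωB97M-V/def2-TZVP//B3LYP-D3(BJ)/def2-SVP in the gas phase. On the height: the blind forecast of 58.0 kcal/mol for the barrier in electronic energy above the minimum at the reactant end of the path at B3LYP-D3(BJ)/def2-SVP in the gas phase came out 9.0 kcal/mol too low.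

Do the changes fall into separate phases? On the shape of the path: the blind forecast that the path would run in two stages does not hold: along the path the bonds change in one stage.

Finally go to the product end and check the same four bonds once again, now with the ethynyl group on its new carbon and H7 on oxygen: at 100% of the stretch of the path in which the bonds change the electronic energy at B3LYP-D3(BJ)/def2-SVP in the gas phase is 34.3 kcal/mol above the minimum at the reactant end of the path, with C8-C9 at 1.58 Å (bond order 0.92), O6-H7 at 0.99 Å (0.72), C2-C9 at 2.58 Å (0.02), N7-H7 at 1.70 Å (0.15).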